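`c1ccc(/[CH:2]=[CH:4]\[CH2:5][SiH3:3])cc1>>c1ccc([C@H:2]([SiH3:3])[CH:4]=[CH2:5])cc1`

`CC(C)(C)/[CH:2]=[CH:4]\[CH2:5][SiH3:3]>>CC(C)(C)[C@@H:2]([CH:4]=[CH2:5])[SiH3:3]`

One class holds both reactions shown: taken from left to right as drawn, either one is a 1,3-silyl shift of an allylsilane.

The single change between the two reactions is the group on C2: a phenyl ring in the phenyl member, a tert-butyl group in the tert-butyl member. On the left-hand side of each reaction stands an open-chain allylsilane, with the silyl silicon Si3 bonded to the methylene carbon C5, C5 joined to C4, and C4 double-bonded to C2. On the right-hand side stands an isomer of it, with Si3 bonded to C2, and with C4 and C5 forming a vinyl group whose terminal methylene is C5. For both members, the bond changes are these. Si3-C2 forms, a bond that the left-hand side lacks. Si3-C5 breaks. C4-C2 drops to a single bond. C5-C4 rises to a double bond. On the left-hand side the changed group sits directly on C2, one end of the C4-C2 double bond, and Si3 stands at the other end of the three-carbon chain, on C5. On the right-hand side the changed group is on C2 again, and that carbon now carries Si3 as well.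

Right-hand side less left-hand side, taken between the reactant and the product, each at its lowest located minimum: that is either member's reaction energy; the four numbers rest on the structures optimised at B3LYP-D3(BJ)/def2-SVP; two reaction energies within 1.0 kcal/mol of each other are too close to call; otherwise the more negative one is named as the lower; the reaction energies compared are electronic ones, for the gas phase. At B3LYP-D3(BJ)/def2-SVP the reaction energy of the phenyl member is 4.8 kcal/mol and that of the tert-butyl member 1.0 kcal/mol: the tert-butyl member is lower in reaction energy by 3.8 kcal/mol. At ωB97M-V/def2-TZVP, 3.3 kcal/mol is computed as the reaction energy of the phenyl member, 0.3 kcal/mol as that of the tert-butyl member: the tert-butyl member is lower in reaction energy by 3.0 kcal/mol. The difference, the tert-butyl member's reaction energy less the phenyl member's, is itself a reaction energy: that of a formal exchange, the tert-butyl member's reaction run forwards and the phenyl member's run backwards. Putting ωB97M-V/def2-TZVP in place of B3LYP-D3(BJ)/def2-SVP shifts the phenyl member's reaction energy by -1.5 kcal/mol and the tert-butyl member's by -0.7 kcal/mol; the difference reads -3.8 kcal/mol at B3LYP-D3(BJ)/def2-SVP and -3.0 kcal/mol at ωB97M-V/def2-TZVP and so changes by 0.8 kcal/mol. For 245 pairs from 186 reactions of the class, the median shift of a reaction energy is 0.8 kcal/mol in size, the median change of a difference 0.6 kcal/mol; eight in ten differences change by 1.6 kcal/mol or less; 137 pairs can be ranked at B3LYP-D3(BJ)/def2-SVP, and at ωB97M-V/def2-TZVP the ranking is unchanged in 94, reversed in none and lost, as too close, in 43; this pair is part of that count. For one more pair from the class, take the difference as it stands at B3LYP-D3(BJ)/def2-SVP and use that value at ωB97M-V/def2-TZVP: eight pairs out of ten stay within 1.6 kcal/mol; the lower member stays the lower in 94 of 137 pairs that can be ranked; for a single reaction energy the median shift is 0.8 kcal/mol, above the difference's 0.6 kcal/mol yet under two times that; the 1.6 kcal/mol reflects how the differences scatter, not how accurate either level is. Held against that rule, this pair's difference changes by 0.8 kcal/mol, within the rule's 1.6 kcal/mol; the ranking is the same both times: the tert-butyl member lies lower at B3LYP-D3(BJ)/def2-SVP and at ωB97M-V/def2-TZVP.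

How often such an estimate holds was counted on some computed cases of the class; for further cases it may hold less often.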